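Which of the two orientations in the addition of the azide `CCN=[N+]=[N-]` to the double bond of `C=C(C)C(=O)C(F)(F)F` has the lower barrier, and how do the two transition states compare?

With labels, the partners read `CC[N:1]=[N+:5]=[N-:6]` and `C[C:2](C(=O)C(F)(F)F)=[CH2:4]`. N1 carries the ethyl group, N5 stands in the middle of the nitrogen chain, and N6 is the terminal nitrogen with no substituent. On the alkene, C2 carries a methyl group and the trifluoroacetyl group, and C4 is a bare methylene end. The trifluoromethyl group stands on the carbonyl carbon of that group, one atom away from C2.

Two rings can close from these atoms. The path named substituted carbon at terminal nitrogen is `CC[N:1]=[N+:5]=[N-:6].C[C:2](C(=O)C(F)(F)F)=[CH2:4]>>CC[N:1]1[N:5]=[N:6][C@:2](C)(C(=O)C(F)(F)F)[CH2:4]1`: N1-C4 and N6-C2 form. Its product `CC[N:1]1[CH2:4][C@@:2](C)(C(=O)C(F)(F)F)[N:6]=[N:5]1` has C2, with its methyl and trifluoroacetyl groups, joined to the bare N6, and N1, with its ethyl group, joined to the methylene C4. The path named substituted carbon at substituted nitrogen is `CC[N:1]=[N+:5]=[N-:6].C[C:2](C(=O)C(F)(F)F)=[CH2:4]>>CC[N:1]1[N:5]=[N:6][CH2:4][C@:2]1(C)C(=O)C(F)(F)F`: N1-C2 and N6-C4 form. Its product `CC[N:1]1[N:5]=[N:6][CH2:4][C@:2]1(C)C(=O)C(F)(F)F` has C2 joined directly to N1. There the methyl, trifluoroacetyl and ethyl groups stand on neighbouring ring atoms. Each product has a ring of five atoms, N1, N5, N6, C2 and C4, and in each the C2-C4 and N1-N5 bonds drop to single bonds.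

The forecaster reasoned that the filled orbital of the azide and the empty orbital of the alkene would set the orientation. It mistook N6 for the atom with the largest coefficient of the filled orbital, which in an azide is the substituted nitrogen, here N1, and it reasoned that C4 would carry the largest coefficient of the empty one. On that premise, the forecaster thought that matching the ends would join N6 to C4 and N1 to C2. The forecaster argued that the trifluoroacetyl group should make this preference pronounced. The forecaster expected a real penalty on that same path with C2 formed next to the ethyl-bearing N1. The forecaster judged that the ethyl group was small and that this penalty would only narrow the gap. The forecaster expected that the electronic matching would win and that the substituted carbon at substituted nitrogen path would lie below the other by a narrowed gap.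

The level is ωB97M-V/def2-TZVP//B3LYP-D3(BJ)/def2-SVP in the gas phase and the energies are given in electronic energy, unless something else is named; a barrier is counted from the separated molecules. On the order of the two barriers, the blind forecast that the substituted carbon at substituted nitrogen path would have the lower barrier does not hold: the barrier in electronic energy above the separated molecules at ωB97M-V/def2-TZVP//B3LYP-D3(BJ)/def2-SVP in the gas phase on the substituted carbon at substituted nitrogen path, 16.7 kcal/mol, is higher than that on the substituted carbon at terminal nitrogen path, 14.4 kcal/mol. The blind forecast of 2.0 kcal/mol for the gap by which the substituted carbon at substituted nitrogen path would lie below the other, both barriers taken in electronic energy above the separated molecules at ωB97M-V/def2-TZVP//B3LYP-D3(BJ)/def2-SVP in the gas phase, came out 4.3 kcal/mol too large.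

The next question is how far the forming bonds have come at each transition state. Bond orders are Wiberg bond orders in the IAO basis, at B3LYP-D3(BJ)/def2-SVP. In both transition states the reacting atoms form a ring of five atoms, and the carbonyl group on C2 is s-trans. N1-C4 has made 43% of its change in bond order at the transition state of the substituted carbon at terminal nitrogen path, and N6-C2 has made 27% of its change in bond order. For the rival orientation, N1-C2 has made 30% of its change in bond order at the transition state of the substituted carbon at substituted nitrogen path, and N6-C4 has made 46% of its change in bond order. N6-C4 is further along than N1-C2 at the transition state of the substituted carbon at substituted nitrogen path. On the position of the saddle points, the transition state is early in both paths.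

For the fork itself, the substituted carbon at terminal nitrogen path is favoured over the substituted carbon at substituted nitrogen path, of the paths computed. In figures, the barrier in electronic energy above the separated molecules at ωB97M-V/def2-TZVP//B3LYP-D3(BJ)/def2-SVP in the gas phase of the substituted carbon at terminal nitrogen path lies 2.3 kcal/mol below that of the substituted carbon at substituted nitrogen path. The two paths are about the same in the mean share of their change in bond order that the two forming bonds have made and the synchronicity, all at the transition state. Turning to the products, the reaction energy in electronic energy between the separate, relaxed molecules of the two sides at ωB97M-V/def2-TZVP//B3LYP-D3(BJ)/def2-SVP in the gas phase on the substituted carbon at substituted nitrogen path, -26.1 kcal/mol, and that on the substituted carbon at terminal nitrogen path, -26.9 kcal/mol, are about the same. Finally, the barrier in electronic energy above the separated molecules at B3LYP-D3(BJ)/def2-SVP in the gas phase on the substituted carbon at terminal nitrogen path, 7.7 kcal/mol, is lower than that on the substituted carbon at substituted nitrogen path, 9.1 kcal/mol.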